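The question is which bonds change between the named atoms of this step, and what its barrier is. The step as drawn is `Clc1ccccc1-c1ccc[n:9]c1.C[C:5](=[O:6])[O:2][OH:3]>>Clc1ccccc1-c1ccc[n+:9]([O-:3])c1.C[C:5]([OH:6])=[O:2]`. The step drawn here, read from left to right, is an oxidation of a pyridine at nitrogen to its N-oxide by a peracid. In `Clc1ccccc1-c1ccc[n:9]c1` the reacting atom N9 is the nitrogen of a six-membered ring, neutral as drawn and flanked by two ring carbons that each bear one hydrogen. The ring carbon beyond one of these two bears a phenyl ring, which has a chlorine on the carbon next to the link between the rings. In `C[C:5](=[O:6])[O:2][OH:3]` the reacting atoms form a chain: a methyl group sits on C5, C5 is doubly bonded to O6 and singly bonded to O2, O2 is singly bonded to O3, and O3 bears H3. Four drawn bonds change. N9-O3 forms, joining the ring nitrogen to the terminal oxygen of the peracid. O3-O2 breaks, which parts that oxygen from the rest of the peracid. O3-H3 breaks and H3-O6 forms, which puts the hydrogen on the former carbonyl oxygen. In the same step C5-O6 drops to a single bond and O2-C5 rises to a double bond. New in `Clc1ccccc1-c1ccc[n+:9]([O-:3])c1` is N9-O3: N9 now carries a formal positive charge, and O3, bound to N9 alone, a formal negative charge. In `C[C:5]([OH:6])=[O:2]`, a carboxylic acid, C5 bears O2 as its carbonyl oxygen and O6 with the former H3 as its hydroxyl group. One level throughout, B3LYP-D3(BJ)/def2-SVP, geometries and harmonic frequencies included; 298.15 K, ideal gases at 1 atm each; in this class two molecules meet at the saddle point; each barrier is taken from the separated molecules. To reach a free energy of activation the electronic barrier is corrected for zero-point energy, for thermal enthalpy and, through minus the temperature times its change, for entropy. A barrier of 23.0 kcal/mol in free energy stands beside this step's electronic barrier of 12.2 kcal/mol: the correction is +10.8 kcal/mol. Taken alone the entropy term amounts to +11.0 kcal/mol; joining two freely moving molecules into one unit at the saddle point trades translation and rotation for vibration. 58 steps counted for the class: a median correction of +10.2 kcal/mol, four in five between +9.7 kcal/mol and +12.4 kcal/mol; this step's correction lies inside that range. An estimate for a further step of the class: its electronic barrier and 10.2 kcal/mol on top, give or take 2.2 kcal/mol; at least four counted steps in five bear that out. Applied here the rule yields 22.4 kcal/mol, the calculation 23.0 kcal/mol; that leaves 0.6 kcal/mol, which is inside the margin.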